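The trifluoromethyl member: `C[N:1]1[C:8](=[O:9])[C:3](=O)[CH:4]=[C:7]1C(F)(F)F>>C/[N:1]=[C:7](\C(F)(F)F)[CH:4]=[C:3]=O.[C-:8]#[O+:9]`. The 4-chlorophenyl member: `C[N:1]1[C:8](=[O:9])[C:3](=[O:10])[CH:4]=[C:7]1c1ccc(Cl)cc1>>C/[N:1]=[C:7](\c1ccc(Cl)cc1)[CH:4]=[C:3]=[O:10].[C-:8]#[O+:9]`.

As drawn, from left to right, either reaction is a loss of carbon monoxide from a pyrrole-2,3-dione to an imidoylketene.

One group separates the two structures: C7 carries a trifluoromethyl group in the trifluoromethyl member and a 4-chlorophenyl ring in the 4-chlorophenyl member. Everything else in the two reactants is the same. Each reactant is a five-membered ring of N1, C8, C3, C4 and C7, with a methyl group on N1. C8 and C3 are neighbouring ring carbonyl carbons: C8 holds O9 and is bonded to N1, while C3 holds its own oxygen and is bonded to C4. C4 carries one hydrogen and is joined to C7 by the ring's carbon-carbon double bond.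

In both members the same two bonds break, N1-C8 and C8-C3, and no new bond forms. C8 comes out of the ring with O9 still attached, and C8-O9 rises to a triple bond. The rest of the ring opens into a chain: N1-C7 rises to a double bond, C4-C7 drops to a single bond, and C3-C4 rises to a double bond.

The changed group stands on C7, an atom in neither breaking bond. C7 is bonded directly to N1, one end of a breaking bond. Each member gives two products: carbon monoxide, identical in both, and an open chain with the imine at N1 and C7 and the ketene at C3.

The two barriers have the same kind of zero: the reactant at its lowest located minimum; all barriers here are electronic energies from one level, B3LYP-D3(BJ)/def2-SVP; no structure is optimised anew in the solvent model: the geometries are the gas-phase ones; two barriers that lie 1.0 kcal/mol or less apart count as too close to call. In the gas phase the barrier is 43.2 kcal/mol for the trifluoromethyl member and 45.3 kcal/mol for the 4-chlorophenyl member; between the two lies a gap of 2.1 kcal/mol, the trifluoromethyl member being the lower. In a conductor-like polarizable continuum model of acetonitrile the calculation gives 47.4 kcal/mol for the trifluoromethyl member and 50.7 kcal/mol for the 4-chlorophenyl member; the gap is 3.3 kcal/mol, and the lower barrier is the trifluoromethyl member's. Set against the gas phase, the conductor-like model of acetonitrile moves the trifluoromethyl member's barrier by +4.2 kcal/mol and the 4-chlorophenyl member's by +5.4 kcal/mol; the gap, the 4-chlorophenyl member's barrier less the trifluoromethyl member's, goes from +2.1 kcal/mol to +3.3 kcal/mol: a move of 1.2 kcal/mol. Over 218 counted pairs, made of 155 reactions of this class, a barrier's move has a median size of 5.0 kcal/mol, a gap's move one of 0.6 kcal/mol, and eight of ten gaps move by no more than 1.5 kcal/mol; where the gap is called in the gas phase, in 152 pairs, the order holds in the conductor-like model of acetonitrile in 138, turns in none and is too close to call in 14; this pair is among those counted. If a further pair of this class is in question, carry the gap over from the gas phase to the conductor-like model of acetonitrile unchanged and allow 1.5 kcal/mol, which covers eight cases of ten; the barriers themselves move at least twice as far: 5.0 kcal/mol in the median against 0.6 kcal/mol; what is counted is what the change of medium does to a pair's gap, not the error of the continuum model. The gap of this pair moves by 1.2 kcal/mol, which lies within the 1.5 kcal/mol that covers eight cases of ten; the order of the two holds, with the trifluoromethyl member the lower in the gas phase as in the conductor-like model of acetonitrile.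

How often such an estimate holds was counted on some computed cases of the class; for further cases it may hold less often.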